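`C1CCC(C[CH2:5][N+:8]#[C-:1])C1>>C1CCC(C[CH2:5][C:1]#[N:8])C1` and `C[Si](C)(C)OC[CH2:5][N+:8]#[C-:1]>>C[Si](C)(C)OC[CH2:5][C:1]#[N:8]`.

The two reactions drawn here belong to one class: read from left to right, each is a rearrangement of an isocyanide to a nitrile.

The single change between the two structures is one group: a cyclopentyl ring in the cyclopentyl member and, in the trimethylsiloxy member, a trimethylsiloxy group, an oxygen bonded to a silicon that carries three methyl groups. Each reactant is an isocyanide on a two-carbon chain: the methylene carbon C5 is bonded to N8, which carries a formal positive charge and is triple-bonded to the terminal carbon C1, with its formal negative charge. In both reactions C5-C1 forms and C5-N8 breaks, while C1 and N8 remain bonded to each other. The changed group stands on the unlabelled methylene carbon next to C5, further off from the reacting atoms: its attaching atom, a ring carbon or the oxygen, lies two bonds from C5. The products are the matching nitriles, with C5 bonded to C1 and N8 the terminal atom.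

Two barriers that lie 1.0 kcal/mol or less apart count as too close to call; every barrier below is an electronic energy at B3LYP-D3(BJ)/def2-SVP; each structure is the one optimised in the gas phase, with the solvent model added by a single-point calculation; the two barriers have the same kind of zero: the reactant at its lowest located minimum. The cyclopentyl member comes to a barrier of 43.1 kcal/mol in the gas phase, the trimethylsiloxy member to one of 44.2 kcal/mol; the cyclopentyl member's is the lower by 1.1 kcal/mol. The barriers in a conductor-like polarizable continuum model of acetonitrile are 43.6 kcal/mol for the cyclopentyl member and 44.6 kcal/mol for the trimethylsiloxy member; the gap, 1.0 kcal/mol, is too close to call. The barriers move by +0.5 kcal/mol for the cyclopentyl member and by +0.4 kcal/mol for the trimethylsiloxy member between the gas phase and the conductor-like model of acetonitrile; taken as the trimethylsiloxy member's barrier less the cyclopentyl member's, the gap is +1.1 kcal/mol in the gas phase and +1.0 kcal/mol in the conductor-like model of acetonitrile, a move of 0.1 kcal/mol. Over 134 counted pairs, made of 132 reactions of this class, a single barrier moves by a median of 0.5 kcal/mol, the gap of a pair by a median of 0.2 kcal/mol, signs left aside; eight of ten gaps stay within 0.4 kcal/mol; of the 17 pairs whose gap is called in the gas phase, the order in the conductor-like model of acetonitrile is the same in 9, the reverse in none and too close to call in 8; this pair is among those counted. For a further pair of this class, the gap in the gas phase carries over to the conductor-like model of acetonitrile as it is, within 0.4 kcal/mol in eight cases of ten; a single barrier is another matter: its median move, 0.5 kcal/mol, is at least twice the gap's, 0.2 kcal/mol; these numbers are on the change of medium alone, not on how true the continuum model is. Worked on this pair: a move of 0.1 kcal/mol, within the allowance of 0.4 kcal/mol; and the order that is called in the gas phase cannot be called in the conductor-like model of acetonitrile.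

How often such an estimate holds was counted on some computed cases of the class; for further cases it may hold less often.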